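`O=[c:8]1[o:2][n:9][c:3](-[c:1]2ccc(-c3ccco3)cc2)[o:7]1>>O=[C:8]=[O:2].c1coc(-c2cc[c:1]([N:9]=[C:3]=[O:7])cc2)c1`

`O=[N+]([O-])c1ccc(-c2cc[c:1](-[c:3]3[n:9][o:2][c:8](=O)[o:7]3)cc2)cc1>>O=[C:8]=[O:2].O=[N+]([O-])c1ccc(-c2cc[c:1]([N:9]=[C:3]=[O:7])cc2)cc1`

The pair shown is made of two reactions of a single class: from left to right as drawn, a loss of carbon dioxide from a dioxazolone to an isocyanate (the Lossen type) each time.

The two structures differ in one group: the 2-furyl member carries a 2-furyl ring where the 4-nitrophenyl member carries a 4-nitrophenyl ring. On the left-hand side of each reaction stands one molecule, a five-membered ring of C8, O2, N9, C3 and O7, in which C8 bears a carbonyl oxygen outside the ring and C3 is bonded to C1 of a benzene ring. On the right-hand side stand two molecules. One is carbon dioxide, made up of C8, O2 and that carbonyl oxygen. The other is the isocyanate, in which C1 bears the chain N9, C3, O7. The bond changes are the same for both members. C1-N9 forms. C1-C3 breaks, N9-O2 breaks and C8-O7 breaks, and the five-membered ring is gone. C3-O7 rises to a double bond, and O2-C8 rises to a double bond. The changed group stands on none of the atoms whose bonds change, and on no neighbour of one. On each side it is bonded to the benzene carbon para to C1; C1 bears C3 on the left-hand side and N9 on the right-hand side.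

Reactants and products keep their gas-phase structures, and the solvent model is applied to these in a single-point calculation; which member has the lower, that is the more negative, reaction energy is said only for differences above 1.0 kcal/mol; the four reaction energies are electronic energies, computed at B3LYP-D3(BJ)/def2-SVP; right-hand side less left-hand side, taken between the separate, relaxed molecules of the two sides: that is either member's reaction energy.

In the gas phase the 2-furyl member shows a reaction energy of -40.3 kcal/mol, the 4-nitrophenyl member one of -41.6 kcal/mol, so that the 4-nitrophenyl member lies 1.3 kcal/mol lower.

The 2-furyl member's reaction energy in a conductor-like polarizable continuum model of toluene amounts to -39.8 kcal/mol, the 4-nitrophenyl member's to -41.0 kcal/mol; the 4-nitrophenyl member's reaction energy is the lower of the two, by 1.2 kcal/mol.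

Run the 4-nitrophenyl member's reaction forwards and the 2-furyl member's backwards, on paper: the energy of that exchange is the 4-nitrophenyl member's reaction energy less the 2-furyl member's.

The step from the gas phase to the conductor-like model of toluene changes the reaction energy of the 2-furyl member by +0.5 kcal/mol and that of the 4-nitrophenyl member by +0.6 kcal/mol; with its sign, the difference is -1.3 kcal/mol before and -1.2 kcal/mol after the change, 0.1 kcal/mol apart.

For this class the count runs over 269 pairs, which draw on 190 reactions: a reaction energy shifts by 0.6 kcal/mol in the median, a difference by 0.1 kcal/mol (sizes only); eight in ten differences change by 0.3 kcal/mol at most; for the 104 pairs that can be ranked in the gas phase, the ranking in the conductor-like model of toluene is the same in 100, reversed in none and too close to call in 4; this pair was itself counted.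

If a further pair from the class is to be judged, the difference in the gas phase serves as the estimate in the conductor-like model of toluene, to within 0.3 kcal/mol eight times out of ten; of the 104 ranked pairs the ranking survives in 100; one reaction energy alone shifts by 0.6 kcal/mol in the median, at least double the 0.1 kcal/mol of a difference; the 0.3 kcal/mol reflects how the differences scatter, not how accurate the continuum model is.

This pair's own difference changes by 0.1 kcal/mol between the two settings, within the rule's 0.3 kcal/mol; the ranking is the same both times: the 4-nitrophenyl member lies lower in the gas phase and in the conductor-like model of toluene.

How often such an estimate holds was counted on some computed cases of the class; for further cases it may hold less often.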